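`CO[C@:5]12[CH:11]=[CH:2][C@H:10]([C:3](=O)[O:4]1)[C:8](C(C)=O)=[CH:1]2`

The bonds that have to break are C10-C3 and C5-O4, in this reaction as drawn: `CO[C@:5]12[CH:11]=[CH:2][C@H:10]([C:3](=O)[O:4]1)[C:8](C(C)=O)=[CH:1]2>>CO[c:5]1[cH:11][cH:2][cH:10][c:8](C(C)=O)[cH:1]1.O=[C:3]=[O:4]`. As drawn, from left to right, this step is a retro-Diels-Alder loss of carbon dioxide from the bicyclic adduct of a 2-pyrone and an alkyne. The left side is one molecule, a bicycle with C5 and C10 as its bridgeheads. Three two-atom bridges join them: the alkene carbons C11 and C2, the alkene carbons C1 and C8, and the lactone unit of O4 and C3. C5 carries a methoxy group, C10 carries a hydrogen, C8 carries an acetyl group, and C3 carries a carbonyl oxygen. The right side holds two molecules. One is `CO[c:5]1[cH:11][cH:2][cH:10][c:8](C(C)=O)[cH:1]1`, a benzene ring built from C5, C11, C2, C10, C8 and C1, with the methoxy group on C5, the acetyl group on C8, and C1 the ring carbon between them. The other is `O=[C:3]=[O:4]`, carbon dioxide, made of C3, O4 and the carbonyl oxygen. No two atoms that stand apart on the left are joined on the right. O4-C3 rises to a double bond. C2-C11 and C8-C1, drawn double on the left, become bonds of the benzene ring. C10-C2, C10-C8, C11-C5 and C5-C1, drawn single on the left, gain double-bond character. Each reaction energy is taken between the separate, relaxed molecules of the two sides; the two levels differ in how the energy is computed, not in the structures: the geometries are those of B3LYP-D3(BJ)/def2-SVP; all energies are electronic energies in the gas phase. The reaction energy of this step is -46.8 kcal/mol at B3LYP-D3(BJ)/def2-SVP, -41.7 kcal/mol at ωB97M-V/def2-TZVP; the shift is +5.1 kcal/mol. For this class (367 counted steps), shifts run from +3.0 kcal/mol to +4.4 kcal/mol in eight cases of ten, with a median of +3.6 kcal/mol; this step is among those counted and lies over that span. As to a further step of the class, add 3.6 kcal/mol to its reaction energy at B3LYP-D3(BJ)/def2-SVP to estimate the one at ωB97M-V/def2-TZVP; 0.8 kcal/mol is the margin, that span's farthest reach from its median; such a margin covers the move from one level to the other and says nothing of the error left at the second. On this step: -46.8 kcal/mol plus 3.6 kcal/mol gives -43.2 kcal/mol; the calculation at ωB97M-V/def2-TZVP has -41.7 kcal/mol; the difference, 1.5 kcal/mol, is outside the margin.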